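I start with the drawing: `CCOc1ccc2sc(S(C)(=O)=O)nc2c1NC(=O)C[N@H+:2](CN1CCCC1)[C@:5](Oc1ccccc1)(OC(C)(C)C)[O-:7].[nH:4]1[c:8](=[O:10])cccc1>>C1N(CCC1)C[N:2](CC(Nc1c2c(sc(n2)S(=O)(=O)C)ccc1OCC)=O)[C@@:5](Oc1ccccc1)([OH:7])OC(C)(C)C.c1[n:4][c:8](ccc1)[OH:10]`.

The forecaster thought that the charge-separated substrate would be very poorly stabilised in the gas phase. It reasoned that the bare alkoxide at O7 would be a strong base, and it thought that the proton on N2 should be quite acidic.

The drawing shows a proton relay via 2-pyridone that turns a zwitterionic tetrahedral adduct into the neutral form.

I read the labels myself. O7 carries the negative charge and sits on C5. N2 carries the positive charge and bears H2. In the pyridone, N4 bears H4 and C8 bears O10. Two bonds form: O7-H4 and H2-O10. Two bonds break: N2-H2 and N4-H4. In the products, O7 bears the former H4 and O10 bears the former H2. I commit to that list.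

Now the height of the step. The forecaster assumed that two short, strong contacts would hold the partners together. It reasoned that little heavy-atom motion would then be needed. It concluded that the transition state should lie close in energy to the minimum.

Next, the two protons. The forecaster expected one concerted event with H4 moving first. It argued that N4-H4 would be the acidic donor facing the strongest base. N4-H4 should then be clearly stretched at the saddle point. The forecaster reasoned that H2 should move second, since O10 would become strongly basic only once N4 had begun to lose its proton. It expected H2-O10 to be short at the transition state, with H2 still nearer to N2.

That is the whole forecast. I turn to the calculation.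

A neural network potential named OrbMol v2 produced the geometries and energies. The zero is the starting minimum, in gas-phase free energy (low modes treated after Grimme, 298 K, 1 atm); in that minimum the molecules lie together as one complex.

How high is the climb? The computation finds a 3.9 kcal/mol barrier. The blind forecast of 2.5 kcal/mol for the barrier came out 1.4 kcal/mol too low. The start is one located arrangement of the partners, in one conformer, which need not be the lowest.

I note the overall balance too: a -0.6 kcal/mol reaction energy, from one end of the path to the other, where the products remain together as one complex.

I want the bonds next. Wiberg bond orders are those of GFN2-xTB. On the substrate I read an O7-H4 bond order of 0.57 in the transition state and an N2-H2 bond order of 0.60. Around the pyridone I read an H2-O10 bond order of 0.27 and an N4-H4 bond order of 0.28. I add two carbon-oxygen bonds: a C5-O7 bond order of 1.11 and an O10-C8 bond order of 1.36.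

Now the lengths, one proton after the other. I take H4. In the reactants I find N4-H4 of length 1.04 Å in the path's first minimum. Then comes N4-H4 measuring 1.42 Å at the saddle. The forecast of 1.30 Å for N4-H4 ended up 0.12 Å too short. On the receiving oxygen I set O7-H4 measuring 1.10 Å at the saddle point beside O7-H4 measuring 1.00 Å at the path's product end.

Now H2. The reactants have N2-H2 measuring 1.05 Å at the start of the path. The saddle point has N2-H2 at 1.15 Å at the saddle. One bond remains, the one that H2 makes to the pyridone oxygen. In the products I find an H2-O10 length of 0.99 Å at the end of the path. For the saddle point I write down H2-O10 measuring 1.39 Å in the transition structure. The guess of 1.40 Å for H2-O10 ended up 0.01 Å too long. The potential imitates ωB97M-V with def2-TZVPD. The energy of the saddle point was lowered by three tenths of a kcal/mol, a shift fitted to DFT on related steps.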